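Let us start with what the forecaster could see, and what it could see nothing of. It had the two drawn structures, `N#[C:5][CH2:8]/[C:6](N)=[CH:1]/N` on the left of the board and `C=C(N)C(N)C#N` on the right, the list of bonds that change, the level and the medium. It had no number from the calculation.

We read the drawing ourselves for a moment. The cyano carbon C5 sits on the methylene carbon C8 in the reactant. In the product it sits on C1, the carbon that already bears an amino group. C1-C5 forms and C8-C5 breaks. The double bond moves across the middle carbon C6, which carries the other amino group. The reacting atoms C1, C6, C8 and C5 close a ring of four atoms at the transition state.

Now the forecast. The forecaster pictured a bridged arrangement in which C5 would be partly bonded to both ends of the three-carbon unit. It reasoned that the cyano group should suit such a migration, because its carbon could interact with both ends and the departing fragment could tolerate partial negative charge. The forecaster argued that the two amino groups would stabilise a partly cationic three-carbon fragment, so that the barrier should be brought down by this push and pull. It thought that breaking a full carbon-carbon single bond and disturbing the enamine would still cost energy. Both partial bonds to C5 were expected to be stretched well beyond ordinary single bonds. The forecaster judged that the bridged structure would be close to symmetric, so that the transition state should be central.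

We turn to the calculation, geometry before energy. At the two ends of the path we have C8-C5 at 1.47 Å at the reactant end of the path and C1-C5 at 1.48 Å at the product end of the path. For the new bond, the optimised saddle point has C1-C5 at 1.64 Å at the transition state. The forecast of 2.05 Å for C1-C5 was 0.41 Å too long. The bond that is being given up comes next, and the same structure shows C8-C5 at 1.66 Å. On this second distance, the forecast of 2.12 Å for C8-C5 was 0.46 Å too long.

How far have the two bonds come? A word on conventions: charges are IAO charges and bond orders are Wiberg bond orders in the IAO basis, at B3LYP-D3(BJ)/def2-SVP. In those terms we find a bond order of 0.73 for C1-C5 at the transition state and a bond order of 0.73 for C8-C5. Counted as progress, C1-C5 has made 71% of its change in bond order, while C8-C5 has made 30% of its change in bond order. We also note that on average the two forming and breaking bonds stand at 50% of their change in bond order. As for the place of the saddle point on the path, the blind forecast that the transition state would be central holds: the transition state is central.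

That leaves the height. For the energies, the level is ωB97M-V/def2-TZVP//B3LYP-D3(BJ)/def2-SVP in the gas phase and the energies are given in electronic energy, unless something else is named; a barrier is counted from the minimum at the reactant end of the path. Between the two ends, the computed path has a reaction energy of 2.8 kcal/mol in electronic energy between the minima at the two ends of the path at ωB97M-V/def2-TZVP//B3LYP-D3(BJ)/def2-SVP in the gas phase. The climb itself comes out as a 75.4 kcal/mol barrier in electronic energy above the minimum at the reactant end of the path at ωB97M-V/def2-TZVP//B3LYP-D3(BJ)/def2-SVP in the gas phase. The blind forecast of 34.0 kcal/mol for the barrier in electronic energy above the minimum at the reactant end of the path at ωB97M-V/def2-TZVP//B3LYP-D3(BJ)/def2-SVP in the gas phase was 41.4 kcal/mol too low.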